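The groups at the reacting atoms can be read straight off the drawing: `c1coc([C:7]#[CH:8])c1.C[BH:9]C>>C[B:9](C)[C:7](c1ccco1)=[CH2:8]`. As drawn, from left to right, this step is a hydroboration of an alkyne by a free monomeric borane, boron and hydrogen adding to one side over four centres. On the left-hand side stand two molecules. One is `[CH:8]#[C:7]c1ccco1`, a furan ring with a terminal alkyne attached at the ring carbon next to the oxygen. C7 is the alkyne carbon that carries the furan ring; C8 is the open end of the alkyne and carries a single hydrogen. The other molecule is `C[BH:9]C`, dimethylborane, where B9 carries two methyl groups and the hydrogen H9. On the right-hand side stands one molecule, `[CH2:8]=[C:7]([B:9](C)C)c1ccco1`, with the boron group and the furan ring on the same alkene carbon. Reading across the arrow, I look for what is new on the product side: C7-B9 forms, and C8-H9 forms. B9-H9 breaks, and H9 now sits on carbon. C7-C8, a triple bond in the alkyne, is a double bond in the product. C8 has become a methylene end, carrying the former H9 beside the hydrogen it started with. B9 has three carbons around it: its two methyl groups and C7. For both reaction energies the reactant side's energy is taken off the product side's: a difference between the separate, relaxed molecules of the two sides; the level is B3LYP-D3(BJ)/def2-SVP in the gas phase, for geometries and harmonic frequencies too; throughout this class two molecules become one. The electronic reaction energy of this step, -54.8 kcal/mol, becomes -50.2 kcal/mol with zero-point energy: the correction amounts to +4.6 kcal/mol. Every vibration keeps some energy even at absolute zero, its zero-point energy; where two molecules join, part of their translation and rotation turns into new vibrations, which add to the product side's zero-point energy. Taking every class together, over 22,029 computed steps in which two molecules become one, none larger than 28 non-hydrogen atoms, the correction has a median of +4.5 kcal/mol, and four in five lie between +3.4 kcal/mol and +5.6 kcal/mol; without a class to go by, the estimate is the electronic reaction energy plus 4.5 kcal/mol, give or take 1.1 kcal/mol. That count is mostly of cycloadditions, though, and a whole class of any kind can lie outside its margin. The 104 steps counted for this class have their median correction at +4.4 kcal/mol, and four in five of the corrections lie between +3.8 kcal/mol and +4.6 kcal/mol; this step's own correction lies at the upper end of that range. To estimate the reaction energy with zero-point energy of a further step of this class, add 4.4 kcal/mol to its electronic reaction energy and allow 0.6 kcal/mol, that range's farthest reach from its median; such a margin covers the correction alone and says nothing of how accurate either reaction energy is. For this step the count of molecules alone leads to -50.3 kcal/mol, the calculation to -50.2 kcal/mol: a gap of 0.1 kcal/mol, inside the count's margin of 1.1 kcal/mol. The class's rule, worked likewise: -54.8 kcal/mol plus 4.4 kcal/mol gives -50.4 kcal/mol, 0.2 kcal/mol from the computed -50.2 kcal/mol, inside the class's margin of 0.6 kcal/mol; on this step the rule by the count of molecules is the closer of the two.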